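`C[CH:7]=[O:9].N/N=[CH:1]\[NH2:2]`

Start with the ring of atoms in which the bonds change, and trace it with your finger: C1, H1, C7, O9, H2, N2, and back to C1. At the saddle point these six reacting atoms form a ring. Here is the whole step with its labels: `C[CH:7]=[O:9].N/N=[CH:1]\[NH2:2]>>C[CH2:7][OH:9].NN=[C:1]=[NH:2]`.

Who brings what? The aldehyde `C[CH:7]=[O:9]` brings the carbonyl pair C7 and O9. Its partner `N/N=[CH:1]\[NH2:2]` brings C1 with its hydrogen H1, and next to it N2 with its hydrogen H2. Now read the products. In `C[CH2:7][OH:9]` the carbon C7 carries the former H1 and the oxygen O9 carries the former H2. You see that C7-H1 forms and O9-H2 forms, while H1-C1 breaks and H2-N2 breaks. Two hydrogens have changed sides. What is left of the partner? It is `NN=[C:1]=[NH:2]`, where N2-C1 rises to a double bond. On the other side, C7-O9 drops to a single bond.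

That is all you can read off the drawings. How high is the saddle point, and how far does the answer move when the method changes? You need a convention for that. Note it down: unless something else is named, an energy here is an electronic energy at B3LYP-D3(BJ)/def2-SVP in the gas phase, and a barrier is counted from the separated molecules. The saddle point and the minima on both sides were optimised at B3LYP-D3(BJ)/def2-SVP, and every other method here is a single point on those structures.

Take the geometry's own method to begin with. The calculation gives a barrier of 44.0 kcal/mol in electronic energy above the separated molecules at B3LYP-D3(BJ)/def2-SVP in the gas phase. For the step from one side to the other it gives a reaction energy of 19.1 kcal/mol in electronic energy between the separate, relaxed molecules of the two sides at B3LYP-D3(BJ)/def2-SVP in the gas phase.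

Now keep the functional and the basis set, and leave the correction term out. What does the barrier do? The calculation gives a barrier of 47.6 kcal/mol in electronic energy above the separated molecules at B3LYP/def2-SVP//B3LYP-D3(BJ)/def2-SVP in the gas phase. Against the starting value, going from B3LYP-D3(BJ)/def2-SVP to B3LYP/def2-SVP//B3LYP-D3(BJ)/def2-SVP, in electronic energy in the gas phase, raises the barrier, counted from the separated molecules, by 3.6 kcal/mol. Beside it stands a reaction energy of 18.5 kcal/mol in electronic energy between the separate, relaxed molecules of the two sides at B3LYP/def2-SVP//B3LYP-D3(BJ)/def2-SVP in the gas phase.

Then change both the functional and the basis set. What comes out for the two sides? The calculation gives a reaction energy of 19.9 kcal/mol in electronic energy between the separate, relaxed molecules of the two sides at ωB97M-V/def2-TZVP//B3LYP-D3(BJ)/def2-SVP in the gas phase. For the saddle point it gives a barrier of 53.4 kcal/mol in electronic energy above the separated molecules at ωB97M-V/def2-TZVP//B3LYP-D3(BJ)/def2-SVP in the gas phase. And the shift you write beside it in your notes: going from B3LYP-D3(BJ)/def2-SVP to ωB97M-V/def2-TZVP//B3LYP-D3(BJ)/def2-SVP, in electronic energy in the gas phase, raises the barrier, counted from the separated molecules, by 9.4 kcal/mol.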